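`C[C:7]#[N+:8][O-:5].CCN(C)[C:1]#[N:4]>>CCN(C)[c:1]1[o:5][n:8][c:7](C)[n:4]1`

`C=C[C:7]#[N+:8][O-:5].CCN(C)[C:1]#[N:4]>>C=C[c:7]1[n:8][o:5][c:1](N(C)CC)[n:4]1`

Taken from left to right as drawn, each of the two reactions is a 1,3-dipolar cycloaddition of a nitrile oxide to a cyano group.

The single change between the two structures is the group on C7: a methyl group in the methyl member, a vinyl group in the vinyl member. On the left-hand side of each reaction stand two molecules. One is the nitrile oxide, a chain of C7, N8 and O5 with a triple bond C7-N8, a formal positive charge on N8 and a formal negative charge on O5. The other, the same in both members, carries a cyano group with the triple bond N4-C1; its C1 is attached to a nitrogen bearing an ethyl and a methyl group. On the right-hand side stands one molecule, with a five-membered ring of C1, O5, N8, C7 and N4. The ring holds two new bonds, C7-N4 and O5-C1. The formal charges and the two triple bonds are gone; C7-N8 and N4-C1 remain as bonds of the ring. The changed group sits directly on C7, an atom whose bonds change, on each side of the reaction. On the left it is bonded to the end of the chain; on the right, to the ring carbon between N8 and N4.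

Two reaction energies within 1.0 kcal/mol of each other are too close to call; otherwise the more negative one is named as the lower; either member's reaction energy is a difference between the separate, relaxed molecules of the two sides: right-hand side less left-hand side; the four reaction energies are electronic energies, computed at B3LYP-D3(BJ)/def2-SVP; structures are not part of the comparison: reactants and products are the gas-phase ones in both media.

In the gas phase, -64.8 kcal/mol is computed as the reaction energy of the methyl member, -64.9 kcal/mol as that of the vinyl member; neither is named as the lower, since 0.1 kcal/mol is too close to call.

In a conductor-like polarizable continuum model of acetonitrile the methyl member shows a reaction energy of -59.1 kcal/mol, the vinyl member one of -60.2 kcal/mol: the vinyl member is lower in reaction energy by 1.1 kcal/mol.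

Run the vinyl member's reaction forwards and the methyl member's backwards, on paper: the energy of that exchange is the vinyl member's reaction energy less the methyl member's.

The shifts from the gas phase to the conductor-like model of acetonitrile are +5.7 kcal/mol (the methyl member) and +4.7 kcal/mol (the vinyl member); the difference reads -0.1 kcal/mol in the gas phase and -1.1 kcal/mol in the conductor-like model of acetonitrile and so changes by 1.0 kcal/mol.

From 45 reactions of this class 60 pairs were formed and counted: this change of medium shifts a reaction energy by 3.8 kcal/mol and the difference within a pair by 0.8 kcal/mol, median sizes; in eight pairs out of ten the difference changes by at most 1.1 kcal/mol; a lower member is named in the gas phase in 39 pairs; in the conductor-like model of acetonitrile that member stays lower in 35, gives way in none, and the call is too close in 4; the pairs counted for the class include this pair.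

In the case of one more pair from this class, the difference in the gas phase serves as the estimate in the conductor-like model of acetonitrile, to within 1.1 kcal/mol eight times out of ten; the ranking is kept in 35 of 39 ranked pairs; single reaction energies are shifted at least twice as much, 3.8 kcal/mol against 0.8 kcal/mol in the median; the accuracy of the continuum model is not what these counts test.

For this pair the rule is off by 1.0 kcal/mol, a miss within the 1.1 kcal/mol that covers eight pairs in ten; no ranking can be given in the gas phase; in the conductor-like model of acetonitrile the vinyl member is the lower.

How often such an estimate holds was counted on some computed cases of the class; for further cases it may hold less often.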